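`CCC[C:8]([C-:6](C(F)(F)F)[N+:5](C)=[CH2:3])=[O:4]>>CCC[C:8]1=[C:6](C(F)(F)F)[N:5](C)[CH2:3][O:4]1`

`C[N+:5](=[CH2:3])[C-:6](C(F)(F)F)[C:8](C(F)(F)F)=[O:4]>>C[N:5]1[CH2:3][O:4][C:8](C(F)(F)F)=[C:6]1C(F)(F)F`

The two reactions shown share their class: either one, taken from left to right as drawn, is a ring closure of an acyl azomethine ylide to a 4-oxazoline.

Both the propyl member and the trifluoromethyl member have the same reacting atoms, C3, O4, N5, C6 and C8, and the same drawn change among them. On the left-hand side of each stands an open-chain ylide: the methylene carbon C3 is doubly bonded to N5, which bears a methyl group and a formal positive charge; N5 is bonded to C6, which bears a formal negative charge and a trifluoromethyl group; C6 is bonded to the carbonyl carbon C8, whose oxygen is O4. The right-hand side of each is an uncharged five-membered ring. Its atoms run from O4 through C3, N5, C6 and C8 back to O4. The new bond is C3-O4, which closes the ring. N5-C3 drops to a single bond, C8-O4 drops to a single bond, and C6-C8 rises to a double bond; the formal charges on N5 and C6 are gone. The one group changed from member to member stands on C8: a propyl group in the propyl member, a trifluoromethyl group in the trifluoromethyl member. On both sides it sits directly on an atom whose bonds change: the carbonyl carbon on the left, a ring carbon of the C6-C8 double bond on the right.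

Lower means further towards the negative; at 1.0 kcal/mol or less apart, two reaction energies are too close to call; gas phase and electronic energy are common to the four reaction energies; the same structures, those optimised at B3LYP-D3(BJ)/def2-SVP, are used at both levels; one definition serves both members: right-hand side less left-hand side, taken between the reactant and the product, each at its lowest located minimum.

The reaction energies at B3LYP/def2-SVP are -12.0 kcal/mol (the propyl member) and -8.8 kcal/mol (the trifluoromethyl member); the propyl member's reaction energy is the lower of the two, by 3.2 kcal/mol.

At B3LYP-D3(BJ)/def2-SVP the propyl member shows a reaction energy of -11.6 kcal/mol, the trifluoromethyl member one of -8.0 kcal/mol: the propyl member is lower in reaction energy by 3.6 kcal/mol.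

The difference, the trifluoromethyl member's reaction energy less the propyl member's, is itself a reaction energy: that of a formal exchange, the trifluoromethyl member's reaction run forwards and the propyl member's run backwards.

On going from B3LYP/def2-SVP to B3LYP-D3(BJ)/def2-SVP the reaction energy of the propyl member shifts by +0.4 kcal/mol, the one of the trifluoromethyl member by +0.8 kcal/mol; the difference was +3.2 kcal/mol and becomes +3.6 kcal/mol: a change of 0.4 kcal/mol.

For 30 counted pairs from 33 reactions of the class, the median sizes are 0.5 kcal/mol for the shift of a reaction energy and 0.5 kcal/mol for the change of a difference; in eight pairs out of ten the change stays at 0.8 kcal/mol or less; of 22 pairs with a lower member at B3LYP/def2-SVP, that member is still the lower at B3LYP-D3(BJ)/def2-SVP in 22, the other one in none, and the call is too close in none; this pair was itself counted for the class.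

Given a further pair from this class, take the difference at B3LYP-D3(BJ)/def2-SVP to be its value at B3LYP/def2-SVP: within 0.8 kcal/mol of that value eight times out of ten; the ranking is kept in 22 of 22 ranked pairs; in this class one reaction energy alone shifts no more than a difference changes: 0.5 kcal/mol against 0.5 kcal/mol in the median; whether either level is right in itself, these counts do not say.

This pair's own difference changes by 0.4 kcal/mol between the two settings, within the rule's 0.8 kcal/mol; the ranking is the same both times: the propyl member lies lower at B3LYP/def2-SVP and at B3LYP-D3(BJ)/def2-SVP.

How often such an estimate holds was counted on some computed cases of the class; for further cases it may hold less often.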